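Note to self, groups on the reacting atoms as drawn in `C/[N:2]=[CH:8]/[CH:3]=[C:6](/C(F)(F)F)[O:1][C:9](C)=O>>C[N:2](/[CH:8]=[CH:3]\[C:6](C(F)(F)F)=[O:1])[C:9](C)=O`: N2 carries a methyl group and a double bond to C8, O1 links C6 to the acyl carbon C9, and C9 bears a methyl group and a carbonyl oxygen. The step drawn here, read from left to right, is a 1,5-shift of an acyl group from oxygen to nitrogen. Next door to O1, C6 holds the trifluoromethyl group and a double bond to C3. C3 and C8 each carry one hydrogen. The reactant is an enol acetate with an imine at the far end of its alkene: the chain runs from N2 through C8 and C3 to C6 and O1, five atoms in a row. The new bond N2-C9 forms and O1-C9 breaks. C6-O1 rises to a double bond, C3-C6 drops to a single bond, C8-C3 rises to a double bond, and N2-C8 drops to a single bond. The product is an amide and a trifluoromethyl ketone in one molecule, linked through an alkene: N2 now bears the acyl group, and C6 is a ketone carbon. On geometries from B3LYP-D3(BJ)/def2-SVP throughout: electronic energies in the gas phase, with barriers from the reactant at its lowest located minimum. The barrier of this step: 10.0 kcal/mol at B3LYP/def2-SVP; 9.0 kcal/mol at B3LYP-D3(BJ)/def2-SVP; the move, -1.0 kcal/mol. Its class, 146 steps computed alike, has a median of -3.3 kcal/mol for that change, with eight of ten from -4.8 kcal/mol to -0.8 kcal/mol: this step lies inside that span. The barrier at B3LYP-D3(BJ)/def2-SVP of a next step computed alike is estimated by its barrier at B3LYP/def2-SVP with the class's median added, give or take 2.5 kcal/mol: of the steps counted, eight of ten or more bear that out. Taken as it is, this step's barrier at B3LYP/def2-SVP misses the one at B3LYP-D3(BJ)/def2-SVP by 1.0 kcal/mol; adding the median gives 6.7 kcal/mol and leaves 2.3 kcal/mol: within the allowance; for this one step adding the median widens the miss. None of the 146 steps counted is this step.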